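Start with the groups on the reacting atoms in this step: `CC(C)c1ccc([N:5]2[CH2:7][C:8]2(C#N)C#N)cc1>>CC(C)c1ccc([N+:5](=[CH2:7])[C-:8](C#N)C#N)cc1`. On the left side you see a three-membered ring of one nitrogen and two carbons. N5 carries a benzene ring, and that benzene ring has an isopropyl group at the para position. C8 carries two cyano groups. C7 is a methylene carbon with its two hydrogens. Notice the contrast between the two ring carbons: one has only hydrogens on it, and the other has both cyano groups.

Now read across to the right side. Both sides hold the same atoms, with the benzene ring still on N5 and the two cyano groups still on C8. On both sides N5 has the same three neighbours: C7, C8 and the benzene ring. What differs? C8-C7 breaks, and N5-C7 rises to a double bond. C8 is left with N5 and the two cyano carbons as neighbours. N5 now bears a positive formal charge and C8 a negative one, and the molecule as a whole stays neutral. The step drawn here, read from left to right, is a ring opening of an aziridine to an azomethine ylide.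

Two conventions come next, and you need them for everything behind this point. For the energies, barriers are counted from the minimum at the reactant end of the path; unless something else is named they are given in electronic energy, in the gas phase, at B3LYP-D3(BJ)/def2-SVP. For the bonds, bond orders are Wiberg bond orders in the IAO basis and charges are IAO charges.

Now walk along the path with your eye on the one bond drawn as breaking. How long is C8-C7 in the middle of the stretch in which the bonds change? 51% into the stretch of the path in which the bonds change, the electronic energy at B3LYP-D3(BJ)/def2-SVP in the gas phase stands at 23.2 kcal/mol above the minimum at the reactant end of the path; C8-C7 is 1.92 Å long (bond order 0.62). And at what point of the stretch has C8-C7 made half of its change? C8-C7 reaches half of its change at 58% of the stretch of the path in which the bonds change. Where does the transition state lie? The transition state comes at 63% of that stretch. Judged by how far the bond changes have come, the transition state is central. Along the path the bonds change in one stage.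

How high is that transition state? Here the calculation gives a barrier of 24.1 kcal/mol in electronic energy above the minimum at the reactant end of the path at B3LYP-D3(BJ)/def2-SVP in the gas phase. Beside it stands a barrier of 32.1 kcal/mol in electronic energy above the minimum at the reactant end of the path at ωB97M-V/def2-TZVP//B3LYP-D3(BJ)/def2-SVP in the gas phase.

Where does C8-C7 stand at the close of that stretch? 99% into the stretch of the path in which the bonds change, the electronic energy at B3LYP-D3(BJ)/def2-SVP in the gas phase stands at 19.6 kcal/mol above the minimum at the reactant end of the path; C8-C7 is 2.19 Å long (bond order 0.26). At 99% of that stretch the path is not yet at its end: the energy there lies 21.8 kcal/mol above the minimum at the product end of the path. The step has a -2.2 kcal/mol reaction energy in electronic energy between the minima at the two ends of the path at B3LYP-D3(BJ)/def2-SVP in the gas phase. On the same geometries the more reliable ωB97M-V/def2-TZVP gives this step a reaction energy of +5.9 kcal/mol. In electronic energy the step is therefore uphill, not downhill.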